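The amine borane `[BH3-:7][NH3+:8]` has boron and nitrogen bonded to each other, with H7 on B7 and H8 on N8. In `C[C:5](=[O:2])CC(F)(F)F`, O2 is doubly bonded to C5, and C5 carries a methyl group and a methylene that leads on to the trifluoromethyl group. Which bonds must change? H7-C5 forms and H8-O2 forms, while B7-H7 breaks and H8-N8 breaks, and C5-O2 drops to a single bond.

As drawn, from left to right, this step is a transfer of two hydrogens from an amine borane to a carbonyl group.

How high should the climb be, judged from these structures alone? The forecaster reasoned that the cost would lie in stretching the boron-hydrogen and nitrogen-hydrogen bonds during hydride addition to a carbon still mostly trigonal. It reasoned that the trifluoromethyl group would draw electron density from C5 and pull the barrier a little below that of a plain ketone.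

And how far down should the products lie? The forecaster pictured a roughly thermoneutral dehydrogenation of the boron-nitrogen partner joined to a clearly exothermic reduction of the carbonyl. It expected the trifluoromethyl group to destabilize the ketone relative to the alcohol. The forecaster concluded that the step would be moderately downhill.

What does the calculation say of the saddle point? Energies are given in electronic energy at ωB97M-V/def2-TZVP//B3LYP-D3(BJ)/def2-SVP in the gas phase, unless something else is named, and a barrier is counted from the separated molecules. On that count it arrives at a barrier in electronic energy above the separated molecules at ωB97M-V/def2-TZVP//B3LYP-D3(BJ)/def2-SVP in the gas phase that comes to 4.9 kcal/mol. The blind forecast of 21.0 kcal/mol for the barrier in electronic energy above the separated molecules at ωB97M-V/def2-TZVP//B3LYP-D3(BJ)/def2-SVP in the gas phase was 16.1 kcal/mol too high.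

What becomes of that figure as the kind of energy changes? Zero-point energy is the vibrational energy that a molecule keeps even at absolute zero. With it included, the path has a barrier in electronic energy with zero-point energy above the separated molecules at ωB97M-V/def2-TZVP//B3LYP-D3(BJ)/def2-SVP in the gas phase that comes to 4.7 kcal/mol. Enthalpy gives a barrier in enthalpy above the separated molecules at ωB97M-V/def2-TZVP//B3LYP-D3(BJ)/def2-SVP in the gas phase that comes to 3.5 kcal/mol. Free energy is the next kind, and here the calculation reaches a barrier in free energy (harmonic, 1 atm) above the separated molecules at ωB97M-V/def2-TZVP//B3LYP-D3(BJ)/def2-SVP in the gas phase that comes to 17.1 kcal/mol. The treatment of the low modes leaves a barrier in free energy (low modes after Grimme, 1 atm) above the separated molecules at ωB97M-V/def2-TZVP//B3LYP-D3(BJ)/def2-SVP in the gas phase that comes to 17.0 kcal/mol. With the other standard state, the harmonic treatment yields a barrier in free energy (harmonic, 1 M) above the separated molecules at ωB97M-V/def2-TZVP//B3LYP-D3(BJ)/def2-SVP in the gas phase that comes to 15.2 kcal/mol. The low-mode treatment under that standard state stands at a barrier in free energy (low modes after Grimme, 1 M) above the separated molecules at ωB97M-V/def2-TZVP//B3LYP-D3(BJ)/def2-SVP in the gas phase that comes to 15.1 kcal/mol.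

And where does the count begin? The other starting point brings a barrier in electronic energy above the complex of the two partners at ωB97M-V/def2-TZVP//B3LYP-D3(BJ)/def2-SVP in the gas phase that comes to 16.1 kcal/mol. In enthalpy the same start yields a barrier in enthalpy above the complex of the two partners at ωB97M-V/def2-TZVP//B3LYP-D3(BJ)/def2-SVP in the gas phase that comes to 13.4 kcal/mol. Harmonic free energy from that start comes out as a barrier in free energy (harmonic, 1 M) above the complex of the two partners at ωB97M-V/def2-TZVP//B3LYP-D3(BJ)/def2-SVP in the gas phase that comes to 17.6 kcal/mol.

The last question is the balance of the whole step. Here the calculation finds a -23.1 kcal/mol reaction energy in electronic energy between the separate, relaxed molecules of the two sides at ωB97M-V/def2-TZVP//B3LYP-D3(BJ)/def2-SVP in the gas phase. The blind forecast of -16.0 kcal/mol for the reaction energy in electronic energy between the separate, relaxed molecules of the two sides at ωB97M-V/def2-TZVP//B3LYP-D3(BJ)/def2-SVP in the gas phase was 7.1 kcal/mol too high.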